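`CC[N-:8]/[N+:9](C)=[N:1]/C.FC[C:6]#[CH:7]>>CC[N:8]1[N:9](C)[N:1](C)[C:6](CF)=[CH:7]1`

`CC(=O)[N-:8]/[N+:9](C)=[N:1]/C.FC[C:6]#[CH:7]>>CC(=O)[N:8]1[N:9](C)[N:1](C)[C:6](CF)=[CH:7]1`

The two reactions drawn here belong to one class: read from left to right, each is a 1,3-dipolar cycloaddition of an azimine to an alkyne.

The ethyl member and the acetyl member share the same alkyne and the same azimine frame. The alkyne is a terminal one: C6 carries a fluoromethyl group, C7 carries a hydrogen, and C6-C7 is a triple bond. The azimine is an open chain of three nitrogens, N8, N9 and N1. N9, the middle atom, bears a formal positive charge and a methyl group; N1 bears another methyl group and is joined to N9 by a double bond; N8 bears a formal negative charge and is joined to N9 by a single bond. In each member two bonds form: N1-C6 closes at one end of the chain and N8-C7 closes at the other. As drawn, no bond breaks. N1-N9 drops to a single bond, and C6-C7 drops to a double bond. The one group that is changed stands directly on N8, an atom that receives a new bond: an ethyl group in the ethyl member, and in the acetyl member an acetyl group joined to N8 through its carbonyl carbon. The products are neutral rings of five atoms, three nitrogens and two carbons, in the sequence N8, N9, N1, C6, C7.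

For either member a barrier is the height above the separated molecules; which barrier is the lower is said only for gaps over 1.0 kcal/mol; electronic energy and the gas phase hold for every barrier here; one set of geometries, from B3LYP-D3(BJ)/def2-SVP, serves both levels. At B3LYP-D3(BJ)/def2-SVP the barrier is 11.6 kcal/mol for the ethyl member and 5.0 kcal/mol for the acetyl member: the two lie 6.6 kcal/mol apart, and the acetyl member has the lower barrier. For the ethyl member the barrier at B3LYP-D3(BJ)/def2-TZVP is 15.7 kcal/mol, for the acetyl member it is 10.0 kcal/mol: the acetyl member has the lower one, by 5.7 kcal/mol. The change from B3LYP-D3(BJ)/def2-SVP to B3LYP-D3(BJ)/def2-TZVP moves the ethyl member's barrier by +4.1 kcal/mol and the acetyl member's by +5.0 kcal/mol; the gap, the acetyl member's barrier less the ethyl member's, goes from -6.6 kcal/mol to -5.7 kcal/mol: a move of 0.9 kcal/mol. Taking the counted pairs of the class together, 532 pairs of 359 reactions, a gap moves by 0.6 kcal/mol in the median where a barrier moves by 5.1 kcal/mol (sizes alone), and by 1.4 kcal/mol or less in eight pairs of ten; the order that is called at B3LYP-D3(BJ)/def2-SVP, in 355 pairs, stands at B3LYP-D3(BJ)/def2-TZVP in 311, is turned round in none and is too close to call in 44; the count holds this pair too. For a further pair of this class, the gap at B3LYP-D3(BJ)/def2-TZVP is usually found within 1.4 kcal/mol of the gap at B3LYP-D3(BJ)/def2-SVP; the barriers themselves move at least twice as far: 5.1 kcal/mol in the median against 0.6 kcal/mol; none of these numbers says how accurate either level is. This pair's own move of the gap, 0.9 kcal/mol, lies within the 1.4 kcal/mol of eight in ten; the pair's order holds: the acetyl member has the lower barrier at B3LYP-D3(BJ)/def2-SVP and at B3LYP-D3(BJ)/def2-TZVP.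

How often such an estimate holds was counted on some computed cases of the class; for further cases it may hold less often.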